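A: Start with what sits on the reacting atoms in `CC(=O)O[C:8](/[CH:9]=[CH:2]/CCC[CH:6]=[CH2:4])=[CH2:5]>>CC(=O)O[C:8]1=[CH:9][C@H:2]2CCC[C@@H:6]2[CH2:4][CH2:5]1`. C8 carries the ester oxygen and is joined to the methylene end C5 and to C9. C2 carries a chain of three methylene groups that ends at C6, and C4 is the methylene end of that alkene.

B: Which bonds have to change?

A: Two bonds form, C2-C6 and C5-C4. C9-C8 rises to a double bond. C2-C9, C8-C5 and C6-C4 each drop to a single bond. The product is a five-membered ring fused to a six-membered ring.

A: As drawn, from left to right, this step is an intramolecular Diels-Alder reaction.

B: What would one expect from those structures?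

A: The forecaster reasoned that the ester oxygen on C8 should help the diene partner somewhat. It reasoned that the alkene carried no activating group, and that the barrier should therefore sit high. The three-methylene tether should make the trans approach a little more demanding as well.

B: And the energy of the whole step?

A: The forecaster argued that trading two pi bonds for two new single bonds should release a great deal. It thought that building the fused rings should spend part of that gain.

B: How high is the climb, then?

A: Here barriers are counted from the reactant at its lowest located minimum; unless something else is named they are given in electronic energy, in the gas phase, at ωB97M-V/def2-TZVP//B3LYP-D3(BJ)/def2-SVP. The calculation finds a barrier in electronic energy above the reactant at its lowest located minimum at ωB97M-V/def2-TZVP//B3LYP-D3(BJ)/def2-SVP in the gas phase that comes to 25.9 kcal/mol.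

B: How did that compare with the forecast?

A: The blind forecast of 27.0 kcal/mol for the barrier in electronic energy above the reactant at its lowest located minimum at ωB97M-V/def2-TZVP//B3LYP-D3(BJ)/def2-SVP in the gas phase was 1.1 kcal/mol too high, which counts as a hit.

B: Now take the other kinds of energy, one at a time.

A: Next comes a barrier in electronic energy with zero-point energy above the reactant at its lowest located minimum at ωB97M-V/def2-TZVP//B3LYP-D3(BJ)/def2-SVP in the gas phase that comes to 26.8 kcal/mol. Enthalpy stands at a barrier in enthalpy above the reactant at its lowest located minimum at ωB97M-V/def2-TZVP//B3LYP-D3(BJ)/def2-SVP in the gas phase that comes to 25.3 kcal/mol. The harmonic treatment yields a barrier in free energy (harmonic, 1 atm) above the reactant at its lowest located minimum at ωB97M-V/def2-TZVP//B3LYP-D3(BJ)/def2-SVP in the gas phase that comes to 30.5 kcal/mol. The low modes after Grimme yield a barrier in free energy (low modes after Grimme, 1 atm) above the reactant at its lowest located minimum at ωB97M-V/def2-TZVP//B3LYP-D3(BJ)/def2-SVP in the gas phase that comes to 29.1 kcal/mol.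

B: And the standard state?

A: The standard state of a free energy for dissolved species is a concentration of a mole per litre of each species. The harmonic figure there is a barrier in free energy (harmonic, 1 M) above the reactant at its lowest located minimum at ωB97M-V/def2-TZVP//B3LYP-D3(BJ)/def2-SVP in the gas phase that comes to 30.5 kcal/mol. The Grimme figure there is a barrier in free energy (low modes after Grimme, 1 M) above the reactant at its lowest located minimum at ωB97M-V/def2-TZVP//B3LYP-D3(BJ)/def2-SVP in the gas phase that comes to 29.1 kcal/mol.

B: Is there another place to start the count?

A: The minimum at the reactant end of the path is a starting point of its own. From it the calculation has a barrier in electronic energy above the minimum at the reactant end of the path at ωB97M-V/def2-TZVP//B3LYP-D3(BJ)/def2-SVP in the gas phase that comes to 24.3 kcal/mol.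

B: Where does the step lead?

A: The path ends at a reaction energy of -39.7 kcal/mol in electronic energy between the minima at the two ends of the path at ωB97M-V/def2-TZVP//B3LYP-D3(BJ)/def2-SVP in the gas phase. The geometry method gives a reaction energy of -35.8 kcal/mol in electronic energy between the minima at the two ends of the path at B3LYP-D3(BJ)/def2-SVP in the gas phase. The relaxed molecules show a reaction energy of -38.0 kcal/mol in electronic energy between the separate, relaxed molecules of the two sides at ωB97M-V/def2-TZVP//B3LYP-D3(BJ)/def2-SVP in the gas phase. The blind forecast of -32.0 kcal/mol for the reaction energy in electronic energy between the separate, relaxed molecules of the two sides at ωB97M-V/def2-TZVP//B3LYP-D3(BJ)/def2-SVP in the gas phase was 6.0 kcal/mol too high.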